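The 4-bromophenyl member: `C[C:9]([CH3:8])=[C:10](C)[CH-:5][N+:4]#[C:7]c1ccc(Br)cc1>>C[C:9](=[CH2:8])/[C:10](C)=[CH:5]\[N:4]=[CH:7]\c1ccc(Br)cc1`. The cyano member: `C[C:9]([CH3:8])=[C:10](C)[CH-:5][N+:4]#[C:7]C#N>>C[C:9](=[CH2:8])/[C:10](C)=[CH:5]\[N:4]=[CH:7]\C#N`.

The pair shown is made of two reactions of a single class: each time, from left to right as drawn, a [1,6] shift of hydrogen from a methyl group, cis to the dipole on the far carbon of the vinyl group, to the nitrile carbon of a C-vinyl nitrile ylide, giving a 2-azatriene.

The 4-bromophenyl member and the cyano member share one chain of six heavy atoms, C8, C9, C10, C5, N4 and C7, and the changes between the two sides of the drawing are the same in each. On the left-hand side stands the nitrile ylide: N4 carries a formal positive charge, C5 a formal negative charge, N4 is triple-bonded to C7, C9 is double-bonded to C10, and C8 is a methyl carbon on C9 that holds H8. On the right-hand side stands the azatriene, with no formal charges: C8 is a terminal methylene carbon, and C7 bears the former H8. The H8-C7 bond forms and the H8-C8 bond breaks. C8-C9 rises to a double bond, C9-C10 drops to a single bond, and C10-C5 rises to a double bond. The link between N4 and C7, triple on the left-hand side, is double on the right-hand side.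

The one group that differs stands on C7, itself an atom whose bonds change, and it sits directly on that atom on both sides. In the 4-bromophenyl member it is a 4-bromophenyl ring, joined to C7 through a ring carbon, with the bromine on the opposite ring carbon, further off. In the cyano member it is a cyano group, joined to C7 through its carbon, with its nitrogen beyond that carbon. C8, which holds H8 on the left-hand side, stands at the other end of the chain from C7.

Right-hand side less left-hand side, taken between the reactant and the product, each at its lowest located minimum: that is either member's reaction energy; gas phase and electronic energy are common to the four reaction energies; lower means further towards the negative; at 1.0 kcal/mol or less apart, two reaction energies are too close to call; structures are not part of the comparison: reactants and products are those optimised at B3LYP-D3(BJ)/def2-SVP for both levels.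

At B3LYP-D3(BJ)/def2-SVP the 4-bromophenyl member shows a reaction energy of -25.6 kcal/mol, the cyano member one of -20.3 kcal/mol: a difference of 5.3 kcal/mol, and the 4-bromophenyl member lies lower.

At B3LYP-D3(BJ)/def2-TZVP, -25.9 kcal/mol is computed as the reaction energy of the 4-bromophenyl member, -21.1 kcal/mol as that of the cyano member, so that the 4-bromophenyl member lies 4.8 kcal/mol lower.

The difference, the cyano member's reaction energy less the 4-bromophenyl member's, is itself a reaction energy: that of a formal exchange, the cyano member's reaction run forwards and the 4-bromophenyl member's run backwards.

On going from B3LYP-D3(BJ)/def2-SVP to B3LYP-D3(BJ)/def2-TZVP the reaction energy of the 4-bromophenyl member shifts by -0.3 kcal/mol, the one of the cyano member by -0.8 kcal/mol; the difference reads +5.3 kcal/mol at B3LYP-D3(BJ)/def2-SVP and +4.8 kcal/mol at B3LYP-D3(BJ)/def2-TZVP and so changes by 0.5 kcal/mol.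

In this class, where 123 pairs of 113 reactions are counted, a pair's difference changes by a median of 0.4 kcal/mol, against 0.7 kcal/mol for a reaction energy alone, both as sizes; in eight pairs out of ten the change is 0.7 kcal/mol or less; a lower member is named at B3LYP-D3(BJ)/def2-SVP in 88 pairs; at B3LYP-D3(BJ)/def2-TZVP that member stays lower in 77, gives way in none, and the call is too close in 11; the pairs counted for the class include this pair.

For a pair of the class that was not counted, take the difference at B3LYP-D3(BJ)/def2-TZVP to be its value at B3LYP-D3(BJ)/def2-SVP: within 0.7 kcal/mol of that value eight times out of ten; of the 88 ranked pairs the ranking survives in 77; one reaction energy alone shifts by 0.7 kcal/mol in the median, more than the 0.4 kcal/mol of a difference but short of double; agreement between the two settings is counted; the accuracy of either level is a separate matter.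

Carried over unchanged, this pair's difference would be off by 0.5 kcal/mol, within the 0.7 kcal/mol allowed; the ranking is the same both times: the 4-bromophenyl member lies lower at B3LYP-D3(BJ)/def2-SVP and at B3LYP-D3(BJ)/def2-TZVP.

How often such an estimate holds was counted on some computed cases of the class; for further cases it may hold less often.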